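I start with what is drawn: `CC[CH2:8][C:4](C)(C)[Se@:1](C)=[O:3]>>CC[CH:8]=[C:4](C)C.C[Se:1][OH:3]`. C4 carries two methyl groups and Se1. Se1 carries a methyl group and O3. C8 sits next to C4, and it carries an ethyl group and two hydrogens, one of them H8. On the right stand the alkene `CC[CH:8]=[C:4](C)C` and the small selenium molecule `C[Se:1][OH:3]`. Se1 keeps its methyl group and O3, and H8 ends up on O3. So H8-O3 forms, H8-C8 breaks and C4-Se1 breaks, and C8-C4 rises to a double bond while Se1-O3 drops to a single bond. One bond forms and two break.

The step drawn here, read from left to right, is a selenoxide syn elimination.

What should that cost? The forecaster pictured all of this as one cyclic motion. The forecaster reasoned that the polarized selenium-oxygen unit would serve as a good internal base. The forecaster thought the carbon-selenium bond at tertiary C4 would be weak. It expected the growing alkene character to help the transition state as well. The forecaster concluded that the climb would be an easy one. For the whole step, the forecaster reasoned that a weak carbon-selenium bond would be traded for an oxygen-hydrogen bond and a stable trisubstituted alkene. It expected a downhill step. The forecaster also expected the polar selenium product to hold the gain back.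

Now I want the height, and I fix the convention before anything else: the level is ωB97M-V/def2-TZVP//B3LYP-D3(BJ)/def2-SVP in the gas phase, the energies are given in electronic energy and a barrier is counted from the reactant at its lowest located minimum, unless something else is named. This saddle point has a barrier that comes to 25.1 kcal/mol above the reactant at its lowest located minimum, in electronic energy at ωB97M-V/def2-TZVP//B3LYP-D3(BJ)/def2-SVP in the gas phase. The blind forecast of 18.0 kcal/mol for the barrier in electronic energy above the reactant at its lowest located minimum at ωB97M-V/def2-TZVP//B3LYP-D3(BJ)/def2-SVP in the gas phase turned out 7.1 kcal/mol too low.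

Does the height depend on the method? I walk through the methods one by one. Level after level on the same structures (the saddle point and the minima on both sides, from B3LYP-D3(BJ)/def2-SVP), the barrier in electronic energy above the reactant at its lowest located minimum in the gas phase reads 17.0 kcal/mol at B3LYP-D3(BJ)/def2-SVP, 18.6 kcal/mol at B3LYP/6-31G(d), 19.1 kcal/mol at B3LYP-D3(BJ)/def2-TZVP, 25.0 kcal/mol at ωB97X-D/def2-TZVP and 25.1 kcal/mol at ωB97M-V/def2-TZVP.

Next I take the shifts one at a time. With B3LYP-D3(BJ)/def2-SVP as the reference, B3LYP/6-31G(d)//B3LYP-D3(BJ)/def2-SVP gives a barrier, counted from the reactant at its lowest located minimum, that is 1.6 kcal/mol higher, in electronic energy in the gas phase. The second shift keeps the functional of the reference and swaps the basis set. With B3LYP-D3(BJ)/def2-SVP as the reference, B3LYP-D3(BJ)/def2-TZVP//B3LYP-D3(BJ)/def2-SVP gives a barrier, counted from the reactant at its lowest located minimum, that is 2.1 kcal/mol higher, in electronic energy in the gas phase. The third shift swaps the functional as well. With B3LYP-D3(BJ)/def2-SVP as the reference, ωB97X-D/def2-TZVP//B3LYP-D3(BJ)/def2-SVP gives a barrier, counted from the reactant at its lowest located minimum, that is 8.0 kcal/mol higher, in electronic energy in the gas phase.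

That is the climb done. Now I go on to where the step leads. The path closes with a reaction energy that comes to -7.7 kcal/mol between the minima at the two ends of the path, in electronic energy at ωB97M-V/def2-TZVP//B3LYP-D3(BJ)/def2-SVP in the gas phase. I also note a reaction energy that comes to -11.1 kcal/mol between the minima at the two ends of the path, in electronic energy at B3LYP-D3(BJ)/def2-SVP in the gas phase. Full separation gives a reaction energy that comes to 0.8 kcal/mol between the separate, relaxed molecules of the two sides, in electronic energy at ωB97M-V/def2-TZVP//B3LYP-D3(BJ)/def2-SVP in the gas phase. For the balance of the whole step, the blind forecast of -12.0 kcal/mol for the reaction energy in electronic energy between the separate, relaxed molecules of the two sides at ωB97M-V/def2-TZVP//B3LYP-D3(BJ)/def2-SVP in the gas phase turned out 12.8 kcal/mol too low.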